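Across `CCO/[CH:5]=[CH:4]/[CH2:9][B:2]1OCCO1>>CCO[C@H:5]([CH:4]=[CH2:9])[B:2]1OCCO1`, B2-C5 has to form and B2-C9 has to break. The step drawn here, read from left to right, is a 1,3-borotropic shift of an allylboron compound.

On the left the boron stands on C9, at the end of a chain that runs through C4 to C5, and C5 carries the ethoxy oxygen. C4-C5 is drawn double there and C9-C4 single. On the right the boron stands on C5, next to that same oxygen, and the chain ends in a terminal methylene, C9. So C9-C4 rises to a double bond and C4-C5 drops to a single bond, while the boron keeps its two ring oxygens.

How high is the climb to the saddle point that connects these two structures, and how far does that figure move when the kind of energy, the level or the medium changes? Where does the path end, relative to where it began?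

The climb needs a convention before it can have a figure. Here, energies are given in electronic energy at ωB97M-V/def2-TZVP//B3LYP-D3(BJ)/def2-SVP in the gas phase and a barrier is counted from the reactant at its lowest located minimum, unless something else is named. For this step the calculation finds a barrier that comes to 45.5 kcal/mol in electronic energy above the reactant at its lowest located minimum at ωB97M-V/def2-TZVP//B3LYP-D3(BJ)/def2-SVP in the gas phase.

Now the kind of energy, one term at a time, starting from that bare electronic value. Zero-point energy brings a barrier that comes to 44.4 kcal/mol in electronic energy with zero-point energy above the reactant at its lowest located minimum at ωB97M-V/def2-TZVP//B3LYP-D3(BJ)/def2-SVP in the gas phase. Enthalpy comes next, with a barrier that comes to 43.6 kcal/mol in enthalpy above the reactant at its lowest located minimum at ωB97M-V/def2-TZVP//B3LYP-D3(BJ)/def2-SVP in the gas phase. Free energy is the next kind to place, and for it the step has a barrier that comes to 48.5 kcal/mol in free energy (harmonic, 1 atm) above the reactant at its lowest located minimum at ωB97M-V/def2-TZVP//B3LYP-D3(BJ)/def2-SVP in the gas phase. The low modes can be treated after Grimme, and that treatment gives a barrier that comes to 46.4 kcal/mol in free energy (low modes after Grimme, 1 atm) above the reactant at its lowest located minimum at ωB97M-V/def2-TZVP//B3LYP-D3(BJ)/def2-SVP in the gas phase.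

The standard state of a free energy for dissolved species is the fixed reference concentration at which each species is counted, where a gas is counted at a fixed pressure. On the molar footing the harmonic treatment gives a barrier that comes to 48.5 kcal/mol in free energy (harmonic, 1 M) above the reactant at its lowest located minimum at ωB97M-V/def2-TZVP//B3LYP-D3(BJ)/def2-SVP in the gas phase.

Next the structures stay as they are and the method for the energy changes. Keeping the structures of the saddle point and of the minima on both sides as B3LYP-D3(BJ)/def2-SVP gave them, the barrier in electronic energy above the reactant at its lowest located minimum in the gas phase is 46.0 kcal/mol at B3LYP-D3(BJ)/def2-SVP, 50.3 kcal/mol at B3LYP/6-31G(d), 46.1 kcal/mol at ωB97X-D/6-311+G(d,p), 44.0 kcal/mol at ωB97X-D/def2-SVP and 45.5 kcal/mol at ωB97M-V/def2-TZVP. Three of these levels can be set beside the one that produced the geometries. In the first case, set against B3LYP-D3(BJ)/def2-SVP, B3LYP/6-31G(d)//B3LYP-D3(BJ)/def2-SVP raises the barrier, counted from the reactant at its lowest located minimum, by 4.3 kcal/mol; both barriers are in electronic energy in the gas phase. In the second, set against B3LYP-D3(BJ)/def2-SVP, ωB97X-D/6-311+G(d,p)//B3LYP-D3(BJ)/def2-SVP moves the barrier, counted from the reactant at its lowest located minimum, by 0.1 kcal/mol: the two values count as about the same; both barriers are in electronic energy in the gas phase. In the third, set against B3LYP-D3(BJ)/def2-SVP, ωB97X-D/def2-SVP//B3LYP-D3(BJ)/def2-SVP lowers the barrier, counted from the reactant at its lowest located minimum, by 2.0 kcal/mol; both barriers are in electronic energy in the gas phase.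

What does a surrounding continuum do to the climb? For one medium, the barrier, counted from the reactant at its lowest located minimum, moves by 0.3 kcal/mol on the way from the gas phase into the SMD (solvation model based on density) continuum model of acetonitrile, at B3LYP-D3(BJ)/def2-SVP, in electronic energy: the two values count as about the same. For the other, the barrier, counted from the reactant at its lowest located minimum, moves by 0.2 kcal/mol on the way from the gas phase into the SMD (solvation model based on density) continuum model of toluene, at B3LYP-D3(BJ)/def2-SVP, in electronic energy: the two values count as about the same.

That leaves the far end of the path. The path shows a reaction energy that comes to 7.8 kcal/mol in electronic energy between the minima at the two ends of the path at ωB97M-V/def2-TZVP//B3LYP-D3(BJ)/def2-SVP in the gas phase.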